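The cyclobutyl member: `F[C:4]1(CC2CCC2)[N:2]=[N:9]1>>F[C:4]CC1CCC1.[N:2]#[N:9]`. The cyano member: `N#CC[C:4]1([F:1])[N:2]=[N:9]1>>N#CC[C:4][F:1].[N:2]#[N:9]`. The pair shown is made of two reactions of a single class: from left to right as drawn, a loss of dinitrogen from a diazirine to a carbene each time.

Same in both: the left-hand side is one molecule, a three-membered diazirine ring of C4, N2 and N9, with fluorine and a methylene carbon on C4. The right-hand side is two molecules: dinitrogen, made of N2 and N9, and a carbene whose divalent C4 carries the fluorine and the methylene carbon. Gone on the right are C4-N2 and C4-N9, and with them the ring. N2-N9 is drawn double on the left and triple on the right. Now the one change between members. The cyclobutyl member has a cyclobutyl ring on the methylene carbon; the cyano member has a cyano group in that position. On both sides, either group is two bonds off C4, with the methylene carbon between, and stands on no atom whose bonds change.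

Right-hand side less left-hand side, taken between the separate, relaxed molecules of the two sides: that is either member's reaction energy; what is compared throughout is the electronic reaction energy at B3LYP-D3(BJ)/def2-SVP; in the solvent model no structure is relaxed again: reactants and products stand as optimised in the gas phase; lower means further towards the negative; at 1.0 kcal/mol or less apart, two reaction energies are too close to call. The cyclobutyl member has a reaction energy of 14.3 kcal/mol in the gas phase, the cyano member one of 12.1 kcal/mol: the cyano member is lower in reaction energy by 2.2 kcal/mol. In a conductor-like polarizable continuum model of acetonitrile the cyclobutyl member shows a reaction energy of 12.6 kcal/mol, the cyano member one of 10.6 kcal/mol; the cyano member's reaction energy is the lower of the two, by 2.0 kcal/mol. Run the cyano member's reaction forwards and the cyclobutyl member's backwards, on paper: the energy of that exchange is the cyano member's reaction energy less the cyclobutyl member's. The shifts from the gas phase to the conductor-like model of acetonitrile are -1.7 kcal/mol (the cyclobutyl member) and -1.5 kcal/mol (the cyano member): the difference goes from -2.2 kcal/mol to -2.0 kcal/mol, a change of 0.2 kcal/mol. For 75 pairs from 57 reactions of the class, this change of medium shifts a reaction energy by 1.6 kcal/mol and the difference within a pair by 0.3 kcal/mol, median sizes; in eight pairs out of ten the difference changes by at most 0.5 kcal/mol; for the 55 pairs that can be ranked in the gas phase, the ranking in the conductor-like model of acetonitrile is the same in 53, reversed in none and too close to call in 2; this pair is part of that count. If the pair is a new one of this class, carry the difference in the gas phase over unchanged; eight times out of ten the difference in the conductor-like model of acetonitrile lies within 0.5 kcal/mol of that; of the 55 ranked pairs the ranking survives in 53; one reaction energy alone shifts by 1.6 kcal/mol in the median, at least double the 0.3 kcal/mol of a difference; agreement between the two settings is counted; the accuracy of the continuum model is a separate matter. In this pair the difference changes by 0.2 kcal/mol, within the rule's 0.5 kcal/mol; the cyano member stays the lower member, in the gas phase and in the conductor-like model of acetonitrile.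

How often such an estimate holds was counted on some computed cases of the class; for further cases it may hold less often.

On the same geometries the more reliable ωB97M-V/def2-TZVP gives gas-phase reaction energies of +8.1 kcal/mol for the cyclobutyl member and +5.9 kcal/mol for the cyano member.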